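Start at the reactant end of the path, with every bond still as drawn on the left of this scheme: `C[C:8]#[N+:6][N-:9]/[C:7](C)=[N:2]/C1CCCC1>>C[c:8]1[n:6][n:9][c:7](C)[n:2]1C1CCCC1`. As drawn, from left to right, this step is a ring closure of an N-imidoyl nitrile imine to a 4H-1,2,4-triazole.

Take the open chain on the left and walk along it atom by atom. Its backbone runs C8, N6, N9, C7, N2. C8 carries a methyl group and is joined to N6 by a triple bond. N6 bears the formal plus charge and N9, its neighbour, the formal minus charge; neither nitrogen carries any other group. N9 is joined to C7 by a single bond. C7 carries the second methyl group and is joined to N2 by a double bond. N2 stands at the end of the chain, and on it sits a cyclopentyl group, attached through one of its ring carbons. Neither C8 nor C7 has a hydrogen on it. The molecule is neutral overall, with its two opposite formal charges on adjacent nitrogens.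

The two ends of that backbone are C8 and N2. The drawing asks for one new bond: C8-N2 forms, so a ring closes. Count round the ring in the product and you get C8, N6, N9, C7 and N2, five atoms, three of them nitrogen and two carbon. No bond between any two atoms breaks in this step.

The remaining changes are among bonds already there. Write the product with alternating single and double bonds and the bookkeeping is easy to follow. C8-N6 goes from triple to double. N9-C7 rises to a double bond. C7-N2 drops to a single bond. The formal charges on N6 and N9 are gone on the right, and the product is an uncharged ring.

The substituents stay on the atoms that held them in the open chain. At one end of the new bond, C8 bears its methyl group. At the other end, N2 bears the cyclopentyl group, and C7, right next to N2, bears the second methyl group. In the product N2 has three carbon neighbours: C8, C7 and the attached carbon of the cyclopentyl group.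

How far a bond has come means the share that it has made of its change in Wiberg bond order between the path's two ends; energies are electronic, at B3LYP-D3(BJ)/def2-SVP, in the gas phase, counted from the minimum at the reactant end of the path. The barrier comes to 4.9 kcal/mol, the reaction energy to -55.6 kcal/mol. At the saddle point C8-N2 measures 2.49 Å (bond order 0.18). 11%: so far the forming bond has come at the saddle point; over 39 steps of the class, computed alike, the median is 11%, and the middle eight tenths run from 10% to 12%: this step lies at that median. Cut in two at their median reaction energy, -50.8 kcal/mol, these steps stand so: the more downhill half has its saddle points at a median of 11%, the other half at 11%: within a point of each other: in this class the two halves do not part; this step is of the more downhill half. Its class beside two others computed alike, in the order of their median reaction energies; each gives that median and the median of how far the bonds have come at the saddle points: this step's class, 39 steps: -50.8 kcal/mol, 11%; a 1,3-shift of boron from carbon to oxygen in an alpha-boryl ketone, 65 steps: -15.1 kcal/mol, 51%; a selenoxide syn elimination, 78 steps: -6.5 kcal/mol, 46%. A next step of this step's class has one point to allow for around the class's median: eight of ten or more of its steps keep within that.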